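Two bonds have to be made in `C[N-:1][N+:7]#[C:4]C(F)(F)F.Fc1c(F)c(F)c([C:2]#[CH:5])c(F)c1F>>C[n:1]1[n:7][c:4](C(F)(F)F)[c:2](-c2c(F)c(F)c(F)c(F)c2F)[cH:5]1`: C4-C2 and N1-C5. The drawing is that of the pentafluorophenyl member, and its atom labels carry over to all four members. The chain N1, N7, C4 belongs to `C[N-:1][N+:7]#[C:4]C(F)(F)F`, the partner common to the whole series: N1 bears a methyl group and is drawn with a minus sign, N7 is drawn with a plus sign, and C4 bears a trifluoromethyl group. The second partner brings C2 and C5, joined by a triple bond; C5 bears a hydrogen, and C2 bears the group that varies. C4-N7 and C2-C5 are drawn as triple bonds in the partners and as ring bonds in the product, while N1 and N7 stay joined. At the transition state the reacting atoms N1, N7, C4, C2 and C5 form a ring of five atoms in each member.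

Only the group on C2 differs, and it stands directly on a reacting atom. In the product it is attached to the ring carbon bonded to both C4 and C5. All four groups attach to C2 through a carbon; what that carbon bears is the difference. In `[CH:5]#[C:2]c1c(F)c(F)c(F)c(F)c1F` it belongs to a six-membered carbon ring with five fluorine atoms. In `[CH:5]#[C:2]CC(=O)OC` it is a methylene carbon standing between C2 and the ester group. The partners `C#CC(OC)OC` and `C#CC1OCCO1` form a pair, for in both this carbon bears two oxygen atoms. Each oxygen carries a methyl group in the dimethoxymethyl member, whereas in the 1,3-dioxolan-2-yl member the two oxygens are linked through two carbons into a ring of five atoms.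

What does this one change do to the climb, and which other quantity changes with it from member to member? To put heights on the climb, unless the sentence names something else, read every energy as electronic energy at ωB97M-V/def2-TZVP on geometries from B3LYP-D3(BJ)/def2-SVP in the gas phase and every barrier as measured from the complex of the two partners. Set side by side, in rising order of the barrier in electronic energy above the complex of the two partners at ωB97M-V/def2-TZVP//B3LYP-D3(BJ)/def2-SVP in the gas phase: the dimethoxymethyl member, 9.6 kcal/mol, and the 1,3-dioxolan-2-yl member, 9.9 kcal/mol, about the same; the (methoxycarbonyl)methyl member, 12.0 kcal/mol, and the pentafluorophenyl member, 12.8 kcal/mol, about the same. The calculation has a range of 3.2 kcal/mol between the lowest and the highest value of the barrier in electronic energy above the complex of the two partners at ωB97M-V/def2-TZVP//B3LYP-D3(BJ)/def2-SVP in the gas phase in the series.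

Now the reaction energies. In rising order of the reaction energy in electronic energy between the minima at the two ends of the path at ωB97M-V/def2-TZVP//B3LYP-D3(BJ)/def2-SVP in the gas phase: the 1,3-dioxolan-2-yl member, -116.8 kcal/mol; the dimethoxymethyl member, -115.6 kcal/mol; the (methoxycarbonyl)methyl member, -113.4 kcal/mol, and the pentafluorophenyl member, -112.5 kcal/mol, about the same. Does the reaction energy go along with the barrier here? Among the four members, in every pair that differs in both, the lower barrier in electronic energy above the complex of the two partners at ωB97M-V/def2-TZVP//B3LYP-D3(BJ)/def2-SVP in the gas phase goes with the lower reaction energy between the minima at the two ends of the path.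

The transition states come next. By bond order is meant the Wiberg bond order in the IAO basis, by charge the IAO charge, at B3LYP-D3(BJ)/def2-SVP. Where do the four saddle points stand on the path? The transition state is early in all four members. The optimised structures have C4-C2 at 2.36 Å and N1-C5 at 2.34 Å at the transition state of the pentafluorophenyl member and C4-C2 at 2.38 Å and N1-C5 at 2.37 Å at the transition state of the (methoxycarbonyl)methyl member. For the two groups with oxygen on the attached carbon, the optimised structures have C4-C2 at 2.36 Å and N1-C5 at 2.41 Å at the transition state of the dimethoxymethyl member and C4-C2 at 2.37 Å and N1-C5 at 2.40 Å at the transition state of the 1,3-dioxolan-2-yl member. Which of the two new bonds has come further? N1-C5 and C4-C2 are about equally far along at the transition state of the pentafluorophenyl member, and C4-C2 and N1-C5 are about equally far along at the transition state of the (methoxycarbonyl)methyl member. In the oxygen-bearing pair, at the transition state of the dimethoxymethyl member, C4-C2 and N1-C5 are about equally far along, and at the transition state of the 1,3-dioxolan-2-yl member, C4-C2 and N1-C5 are about equally far along. Does the N1-C5 distance at the transition state go along with the barrier here? Among the four members, in every pair that differs in both, the lower barrier in electronic energy above the complex of the two partners at ωB97M-V/def2-TZVP//B3LYP-D3(BJ)/def2-SVP in the gas phase goes with the longer N1-C5 distance at the transition state; in one further pair the barrier differs though that distance does not.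

The charges on the two carbons of the triple bond come next. For the terminal carbon, in rising order of the charge on C5 at the transition state: the (methoxycarbonyl)methyl member, -0.22 e, and the 1,3-dioxolan-2-yl member, -0.21 e, and the dimethoxymethyl member, -0.21 e, about the same; the pentafluorophenyl member, -0.17 e. The carbon that bears the group shows -0.05 e on C2 at the transition state of the pentafluorophenyl member and -0.03 e on C2 at the transition state of the (methoxycarbonyl)methyl member. In the oxygen-bearing pair the same atom shows -0.06 e on C2 at the transition state of the dimethoxymethyl member and -0.09 e on C2 at the transition state of the 1,3-dioxolan-2-yl member. Does the charge on C2 at the transition state go along with the barrier here? Among the four members, in every pair that differs in both, the lower barrier in electronic energy above the complex of the two partners at ωB97M-V/def2-TZVP//B3LYP-D3(BJ)/def2-SVP in the gas phase goes with the more negative charge on C2 at the transition state; in one further pair the barrier differs though that charge does not.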